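In `COC(=O)[CH:6]=[N+:2]=[N-:4].C[C:8](C1CC1)=[S:7]>>COC(=O)[C@@H:6]1[N:2]=[N:4][C@@:8](C)(C2CC2)[S:7]1`, the bonds C6-S7 and N4-C8 have to form, while C6-N2 and S7-C8 each drop to a single bond. The step drawn here, read from left to right, is a 1,3-dipolar cycloaddition of a diazo compound to a thiocarbonyl group. One reactant, `COC(=O)[CH:6]=[N+:2]=[N-:4]`, is methyl diazoacetate. Its C6 carries one hydrogen and the methyl ester group and is doubly bonded to N2, the central atom of the diazo unit, which bears the formal positive charge. The terminal atom N4, doubly bonded to N2, bears the formal negative charge. The other reactant, `C[C:8](=[S:7])C1CC1`, is a thioketone. Its C8 carries a methyl group and a cyclopropyl group and is doubly bonded to the terminal atom S7. The diazo unit brings the three-atom chain C6, N2, N4, and the thiocarbonyl group brings the two atoms C8 and S7. The product, `COC(=O)[C@@H:6]1[N:2]=[N:4][C@@:8](C)(C2CC2)[S:7]1`, contains a new five-membered ring and no formal charges. In that ring, C6 now bears S7 and N2 beside its hydrogen and ester group, and C8 bears S7 and N4 beside its methyl and cyclopropyl groups. Both C6 and C8 are drawn as stereocentres. In this class two molecules meet at the saddle point; level, geometries and harmonic frequencies: B3LYP-D3(BJ)/def2-SVP; ideal gases, 298.15 K, 1 atm each; barriers count from the separated molecules. The Gibbs free energy of activation is the electronic barrier plus the changes in zero-point energy and thermal enthalpy, plus the entropy term, which is minus the temperature times the change in entropy. This step has an electronic barrier of 7.8 kcal/mol; in free energy it stands at 21.9 kcal/mol: a correction of +14.1 kcal/mol. At the saddle point the two partners travel and tumble as one body; the free motion that is lost shows in the entropy term, +13.5 kcal/mol by itself. Four in five of 44 counted steps of the class show a correction from +13.7 kcal/mol to +14.9 kcal/mol, median +14.4 kcal/mol; this step's correction lies inside that range. The rule to carry over: electronic barrier plus 14.4 kcal/mol gives the barrier in free energy, within 0.7 kcal/mol for at least four in five counted steps. For this step the sum is 22.2 kcal/mol, the computed barrier 21.9 kcal/mol: a gap of 0.3 kcal/mol, inside the margin.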